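`[CoH:5]<-1(<-[C-]#[O+])(<-[CH:1](=[CH2:3]1)CCN(c1c(Br)cccc1Br)C1=NCCN1)(<-[P:2](C)(c1ccccc1)C)<-[C-:6]#[O+]`

The hydride H5 and the alkene C1-C3 sit next to cobalt Co5 in this step: `[CoH:5]<-1(<-[C-]#[O+])(<-[CH:1](=[CH2:3]1)CCN(c1c(Br)cccc1Br)C1=NCCN1)(<-[P:2](C)(c1ccccc1)C)<-[C-:6]#[O+]>>[Co:5](<-[C-:6]#[O+])(<-[P:2](c1ccccc1)(C)C)(<-[C-]#[O+])[C@H:1](CCN(c1c(cccc1Br)Br)C1NCCN=1)[CH3:3]`. In the starting complex Co5 bears dimethylphenylphosphine and two carbon monoxide ligands. The alkene carbon C1 carries the tether and C3 is the terminal methylene. That tether runs through two methylene groups to a nitrogen holding a five-membered ring with two nitrogens and an aryl ring with bromine on both carbons beside the nitrogen. The drawing shows an insertion of an alkene into a cobalt-hydrogen bond that gives the branched alkyl. At the start P2 stands opposite H5 on Co5, and the alkene starts lined up with the bond from Co5 to H5. This is one step of the cycle, from a complex treated as formed. C3-H5 forms while Co5-H5 and Co5-C3 turn into an agostic contact. The energies and geometries rest on a neural network potential named OrbMol v2; OrbMol v2 approximates ωB97M-V/def2-TZVPD; a small network trained at this level on like steps corrected both geometries and energies. One arrangement of the ligands was computed, and all three points were computed with paired spins, as a singlet.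

The forecaster saw the drawing, the kind of step, the method and a note on the starting form, but no number. The forecaster began from a saturated cobalt hydride and judged that the alkene needed little reorganisation before the transfer. The strongly donating phosphine was taken to weaken and polarise the cobalt-hydrogen bond, while the carbonyls drew density off the metal and left the alkene more open to attack, and both effects pointed to a low barrier. Placing the tethered carbon C1 on cobalt was judged to cost more than the linear path, though the chain with its dibromophenyl group could swing away and keep that penalty minor. The unattached five-membered ring was treated as a spectator. The unsaturated alkyl product seemed likely to gain only weak help from its new methyl group, which made the step look roughly thermoneutral or mildly uphill. The saddle was accordingly placed central to somewhat late in energy yet compact, with H5 still near cobalt and C3-H5 long but clearly bonding.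

The calculation then gave the following picture. Gas-phase electronic energy is meant, measured from the first minimum. The step passes over a 3.3 kcal/mol barrier. The barrier comes from one starting conformer. The guess for the barrier, 9.0 kcal/mol, ended up 5.7 kcal/mol too high. The end minus the start is 0.1 kcal/mol, too little to call one the lower. Electronic energies contain no zero-point energy, and a hydrogen moves in this step. Turning to the geometry, at the transition state C3-H5 is 1.62 Å, in the second minimum 1.23 Å. The guess of 1.68 Å for C3-H5 at the transition state turned out 0.06 Å too long. At the transition state Co5-H5 is 1.49 Å; it is 1.47 Å in the first minimum and 1.62 Å in the second minimum. The guess for Co5-H5 in the transition structure, 1.56 Å, proved 0.07 Å too long. Co5-C3 is 2.19 Å in the first minimum, 2.12 Å in the transition structure and 2.13 Å in the second minimum. The drawing omits it, but at the end H5 and C3 are still held by Co5, an agostic contact. Co5-C1 is 2.11 Å in the transition structure and 1.99 Å in the second minimum. C1-C3 moves from 1.36 Å in the first minimum to 1.40 Å at the saddle and to 1.47 Å in the second minimum. In the first minimum Co5-P2 is 2.20 Å, at the transition state 2.17 Å, in the second minimum 2.13 Å. Co5-C6 is 1.75 Å in the first minimum, 1.78 Å in the transition state and 1.81 Å in the second minimum. Which carbon ends on cobalt was set by the drawing and not found by the calculation.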